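`C[Si:9](C)(C)[N:5](c1ccccc1F)[CH:1]=[O:3]`

Nitrogen N5 in `C[Si:9](C)(C)[N:5](c1ccccc1F)[CH:1]=[O:3]` carries three groups: a trimethylsilyl group through Si9, a formyl group through C1, and a phenyl ring. That ring has a fluorine on the carbon next to the one bonded to N5. The other side of the step is `C[Si:9](C)(C)[O:3]/[CH:1]=[N:5]/c1ccccc1F`. The step drawn here, read from left to right, is a 1,3-shift of a silyl group from nitrogen to oxygen. The left-hand molecule is a formamide whose nitrogen bears no hydrogen: C1 bears one hydrogen and a double bond to O3, and O3 has no other partner. The right-hand molecule is a silyl imidate, an open chain with the trimethylsilyl group on oxygen: Si9 is bonded to O3, O3 to C1, and C1 to N5, which bears the fluorinated aryl ring. On the product side, Si9-O3 is the new bond, and Si9-N5 is the one that is gone. Over the same change, N5-C1 rises to a double bond and C1-O3 drops to a single bond. O3 starts with one bonded neighbour and ends with two, while N5 starts with three and ends with two. The energies are electronic, in the gas phase; a reaction energy is the difference between the reactant and the product, each at its lowest located minimum; one set of geometries, optimised at B3LYP-D3(BJ)/def2-SVP, serves both levels. From B3LYP-D3(BJ)/def2-SVP to ωB97M-V/def2-TZVP this step's reaction energy goes from 4.0 kcal/mol to 2.0 kcal/mol; that is a shift of -2.0 kcal/mol. Over 198 counted steps of this class, shifts run from -2.9 kcal/mol to -1.3 kcal/mol in eight cases of ten, with a median of -1.7 kcal/mol; among those counted, this step lies inside that span. Given a further step of the class, the estimate of the reaction energy at ωB97M-V/def2-TZVP is the value at B3LYP-D3(BJ)/def2-SVP less 1.7 kcal/mol, give or take 1.2 kcal/mol, that span's farthest reach from its median; it is the shift's spread that the margin measures: how near either level comes to the true value is another matter. This step by the rule: 4.0 kcal/mol less 1.7 kcal/mol comes to 2.3 kcal/mol; at ωB97M-V/def2-TZVP the calculation gives 2.0 kcal/mol; the difference, 0.3 kcal/mol, is inside the margin.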